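`[C:1](=[O:3])([CH:5](CC)CC)[N:4]1[CH2:6]CC(C[CH2:2]1)c1cc(OC)ccc1`

The carbonyl carbon C1 carries the oxygen O3 and the methine carbon C5, which holds a pair of ethyl arms, while N4 belongs to a piperidine ring and is flanked by the methylene carbons C2 and C6. The ring carbon opposite N4 bears a phenyl ring with a methoxy group at a meta position. The molecule is `[C:1](=[O:3])([CH:5](CC)CC)[N:4]1[CH2:6]CC(C[CH2:2]1)c1cc(OC)ccc1`. The step is a turn around the bond from carbon to nitrogen in a tertiary amide. C1, O3 and C5 turn as one unit about C1-N4, and the ring stays attached at the nitrogen. Structures and energies were produced by the neural network potential OrbMol v2. Which ring carbon faces O3 at each end of the turn? Which way do C2 and C6 lean at the top? Does N4 keep its three bonds in one plane there, or does it fold? How does C1-N4 respond, and do C1-O3 and C1-C5 follow? What does the turn cost, and do the two ends differ in energy? At the outset C2 stands on the side of O3, and at the finish C6 does. The drawing makes C2 and C6 equivalent: the two ends differ only in how the rest is folded. A pair of torsions tracks the turn. The torsion angle O3-C1-N4-C2 passes from about 0° through 56° at the top to about 175°. The torsion O3-C1-N4-C6 goes from about 180° at the outset to -70° at the top and to about 0° at the finish. At the top C2 and C6 straddle the carbonyl plane and lean toward O3. The total of the bond angles around N4 moves from 360° through about 335° at the top to 360°. C1-N4 runs from 1.36 Å at the outset to 1.44 Å at the top and to 1.36 Å at the finish. The potential imitates ωB97M-V in def2-TZVPD. The bonds at C1 complete the picture. At the outset C1-O3 is 1.22 Å, at the top 1.21 Å, at the finish 1.22 Å. At the outset C1-C5 is 1.52 Å, at the top 1.51 Å, at the finish 1.53 Å. The energies come last. Values are gas-phase electronic energy, counted from the starting minimum. The turn passes over a saddle point 16.8 kcal/mol above the start. The barrier comes from one initial conformer. The end minus the start is 0.4 kcal/mol, too little to call one the lower. Just one of the two ways over the top was computed.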